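Take the drawing and look straight at what sits on and next to the reacting atoms: `O=c1o[cH:1][cH:2][cH:7][c:3]1C(F)(F)F.COB(OC)[C:5]#[CH:6]>>COB(OC)[C:5]1=[CH:6][C@H:1]2OC(=O)[C@:3]1(C(F)(F)F)[CH:7]=[CH:2]2`. As drawn, from left to right, this step is a Diels-Alder reaction of a 2-pyrone with an alkyne.

What do you see at C3? It carries the trifluoromethyl group, and it is bonded to C7 and to the carbonyl carbon of the lactone. And at C1? You find one hydrogen, with the ring oxygen bonded right beside it. The pyrone is a six-membered ring of five carbons and one oxygen, and the carbonyl oxygen stands outside that ring. Now turn to the alkyne. Its C5 holds a boron atom bearing two methoxy groups, and its C6 holds a hydrogen.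

Which end of the alkyne meets which end of the pyrone? C5 bonds to C3 and C6 bonds to C1, so C3-C5 and C1-C6 are the two new bonds on the product side. Which bonds are gone? No pair of atoms loses its connection in this drawing; what you see instead is a change of bond type. Write the pyrone with alternating bonds and C2-C1 and C3-C7 are double bonds: each drops to a single bond in the product. C7-C2 rises to a double bond. C5-C6, a triple bond in the alkyne, is a double bond in the product.

What molecule do you have on the right, then? You have one bridged bicycle with C1 and C3 as its bridgeheads. Three bridges link them: C5-C6, with the boron on C5; C7-C2; and the ring oxygen with the carbonyl carbon.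

Electronic energies in the gas phase are used throughout; by reaction energy is meant the difference between the separate, relaxed molecules of the two sides; the two levels differ in how the energy is computed, not in the structures: the geometries are those of B3LYP-D3(BJ)/def2-SVP. From B3LYP-D3(BJ)/def2-SVP to B3LYP-D3(BJ)/def2-TZVP this step's reaction energy goes from -33.3 kcal/mol to -24.3 kcal/mol; the shift is +9.0 kcal/mol. In this class, with 389 steps counted, the shift has its median at +7.0 kcal/mol; +6.3 kcal/mol to +8.0 kcal/mol holds eight of ten; among those counted, this step lies over that span. Given a further step of the class, add 7.0 kcal/mol to the value at B3LYP-D3(BJ)/def2-SVP, and the result estimates that step's reaction energy at B3LYP-D3(BJ)/def2-TZVP, usually to within 1.0 kcal/mol, that span's farthest reach from its median; it is the shift's spread that the margin measures: how near either level comes to the true value is another matter. For this step the rule yields -33.3 kcal/mol plus 7.0 kcal/mol, that is -26.3 kcal/mol, against -24.3 kcal/mol at B3LYP-D3(BJ)/def2-TZVP; the two values lie 2.0 kcal/mol apart, outside the margin.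

How often such an estimate holds was counted on some computed cases of the class; for further cases it may hold less often.

This step's reaction energy is better taken from ωB97M-V/def2-TZVP, which on the same geometries gives -34.4 kcal/mol.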